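`C/[N+:3]([CH2-:8])=[CH:5]/C.CS[C:1]#[CH:7]>>CS[C:1]1=[CH:7][CH2:8][N:3](C)[C@H:5]1C`

`C/[N+:3]([CH2-:8])=[CH:5]/C.Cl[C:1]#[CH:7]>>C[N:3]1[CH2:8][CH:7]=[C:1](Cl)[C@@H:5]1C`

One class holds both reactions shown: taken from left to right as drawn, either one is a 1,3-dipolar cycloaddition of an azomethine ylide to an alkyne.

The methylthio member and the chloro member differ in the group on C1 alone: a methylthio group in the one, a chlorine atom in the other. On the left-hand side of each reaction stand two molecules, the azomethine ylide and the alkyne. The ylide carries a formal negative charge on the methylene carbon C8 and a formal positive charge on N3. On the right-hand side stands one molecule, a five-membered ring of N3, C8, C7, C1 and C5, with no formal charges. Two bonds form, C5-C1 and C8-C7. The double bond C5-N3 drops to a single bond, and the triple bond C1-C7 drops to a double bond. The changed group sits directly on C1, an atom whose bonds change, on both sides: on a carbon of the alkyne on the left-hand side, and on the ring carbon that carries the double bond to C7 on the right-hand side.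

The four numbers rest on the structures optimised in the gas phase; reaction energies are ranked with their signs, the more negative being the lower, and not ranked at 1.0 kcal/mol or less apart; for both members the reaction energy is taken between the separate, relaxed molecules of the two sides, right-hand side less left-hand side; neither the kind of energy nor the level changes: each number is an electronic reaction energy at B3LYP-D3(BJ)/def2-SVP. The methylthio member has a reaction energy of -86.8 kcal/mol in the gas phase, the chloro member one of -92.1 kcal/mol; the chloro member's reaction energy is the lower of the two, by 5.3 kcal/mol. In a conductor-like polarizable continuum model of acetonitrile the methylthio member shows a reaction energy of -83.8 kcal/mol, the chloro member one of -89.7 kcal/mol: the chloro member is lower in reaction energy by 5.9 kcal/mol. The difference, the chloro member's reaction energy less the methylthio member's, is itself a reaction energy: that of a formal exchange, the chloro member's reaction run forwards and the methylthio member's run backwards. Between the gas phase and the conductor-like model of acetonitrile the shifts in reaction energy are +3.0 kcal/mol for the methylthio member, +2.4 kcal/mol for the chloro member; that takes the difference from -5.3 kcal/mol to -5.9 kcal/mol: a change of 0.6 kcal/mol. For this class the count runs over 545 pairs, which draw on 374 reactions: by size, reaction energies shift by 4.2 kcal/mol in the median and differences change by 0.8 kcal/mol; eight in ten differences change by no more than 1.5 kcal/mol; ranking is possible in the gas phase for 468 pairs: in the conductor-like model of acetonitrile the ranking comes out the same in 444, opposite in none, too close to call in 24; that count includes this pair. Given a further pair from this class, estimate the difference in the conductor-like model of acetonitrile by the one in the gas phase; eight times out of ten the two lie within 1.5 kcal/mol; of the 468 ranked pairs the ranking survives in 444; the 0.8 kcal/mol of a difference compares with 4.2 kcal/mol for a reaction energy on its own: at least double; agreement between the two settings is counted; the accuracy of the continuum model is a separate matter. Carried over unchanged, this pair's difference would be off by 0.6 kcal/mol, within the 1.5 kcal/mol allowed; in the gas phase as in the conductor-like model of acetonitrile, the lower reaction energy belongs to the chloro member.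

How often such an estimate holds was counted on some computed cases of the class; for further cases it may hold less often.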